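Bonds to make and break, read off `CC(=O)O[C:1]1=[CH:5][CH:3]=[CH:7][C@:9]1(C)[CH:6]=O>>CC(=O)O[C:1]1=[C:9](C)[C@@H:7]([CH:6]=O)[CH:3]=[CH:5]1`: C6-C7 forms, C6-C9 breaks. The step drawn here, read from left to right, is a [1,5]-sigmatropic shift of an acyl group around a cyclopentadiene ring.

Note to self: walk the ring atom by atom, since the labels jump around. Both drawn molecules hold a five-membered carbon ring with two double bonds in it. In the reactant, `CC(=O)O[C:1]1=[CH:5][CH:3]=[CH:7][C@:9]1(C)[CH:6]=O`, the ring runs C1, C5, C3, C7, C9 and back to C1. C1 and C5 share a double bond, and so do C3 and C7. C9 is the one saturated ring carbon. It is a quaternary stereocentre carrying a methyl group and the formyl group, and C6 is the formyl carbon. C1 carries an acetoxy group, bound through its oxygen. C5, C3 and C7 each carry one hydrogen.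

C9 has two ring neighbours, C1 and C7. The formyl group goes to C7, one ring position along, and C6 keeps its oxygen and its hydrogen on the way. In the product, `CC(=O)O[C:1]1=[C:9](C)[C@@H:7]([CH:6]=O)[CH:3]=[CH:5]1`, the sequence of ring atoms is unchanged, but the saturated ring carbon is now C7, which bears the formyl group and its one hydrogen and is the stereocentre. C9 keeps its methyl group and no longer holds C6.

The ring double bonds have to shift with the group. C9-C1 rises to a double bond. C3-C5 rises to a double bond. C7-C3 drops to a single bond. C5-C1 drops to a single bond. So the drawn tally is one bond formed, one broken, two ring bonds gaining a second bond and two giving one up.

What sits around the reacting atoms, as drawn: the methyl group stays on C9 throughout. The acetoxy group stays on C1, the ring neighbour of C9 on the side away from C7, and none of its own bonds changes. C7 has a hydrogen and its other ring neighbour is C3, which also bears a hydrogen. C6 brings its carbon-oxygen double bond along, and that bond is on neither list of changes.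

How far a bond has come means the share that it has made of its change in Wiberg bond order between the path's two ends; energies are electronic, at B3LYP-D3(BJ)/def2-SVP, in the gas phase, counted from the minimum at the reactant end of the path. This step's barrier is 14.6 kcal/mol and its reaction energy -0.5 kcal/mol. At the saddle point C6-C7 measures 1.83 Å (bond order 0.47) and C6-C9 measures 1.84 Å (bond order 0.47). On the mean the two forming and breaking bonds have come 50% of their way at the saddle point; the 97 steps of its class computed alike show a median of 50%, eight of ten between 48% and 52%: this step lies inside that span. Up to a reaction energy of -1.7 kcal/mol, their median, these steps make up the half with the lower reaction energies, with saddle points at a median of 49%; the other half at 50%: within a point of each other: in this class the two halves do not part; this step is of the half with the higher reaction energies. Three classes, computed alike and ordered by their median reaction energies, each with that median and, behind it, the median of how far the bonds have come at its saddle points: a 1,3-dipolar cycloaddition of a nitrile imine to an alkyne, 151 steps: -107.7 kcal/mol, 15%; a Chapman rearrangement, 111 steps: -18.7 kcal/mol, 46%; this step's class, 97 steps: -1.7 kcal/mol, 50%. On a next step of this step's class allow for 2 points to either side of the class's median: eight of ten or more of its steps lie within that.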